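Read as drawn, `COC(OC)/[C:7]([CH-:9][N+:6]#[C:3]C)=[N:5]\C>>COC(OC)[c:7]1[cH:9][n:6][c:3](C)[n:5]1C` places a methyl group on C3, a methyl group on N5, a dimethoxymethyl group on C7 and a single hydrogen on C9. The step drawn here, read from left to right, is a ring closure of a C-imidoyl nitrile ylide to an imidazole.

The reactant is an open chain with no ring anywhere in it. Its reacting atoms make up a row of five: C3, N6, C9, C7, N5. C3 is joined to N6 by a triple bond, and its methyl group is its one other substituent. N6 bears the formal positive charge and has a single bond to C9. C9 bears the formal negative charge along with its hydrogen, and it has a single bond to C7. C7 carries the dimethoxymethyl group, whose carbon bears two methoxy groups and a hydrogen, and it is joined to N5 by a double bond. N5 carries its methyl group and stands at the far end of the row. The two formal charges lie on neighbouring atoms, N6 and C9, and the molecule as a whole is neutral. C3 and N5, the two ends of the row, have no bond between them in the reactant.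

The one new bond is C3-N5, which closes the row on itself. No bond breaks. With the ring written in alternating single and double bonds, C9-C7 rises to a double bond, C7-N5 drops to a single bond, and C3-N6 drops from a triple to a double bond. The product is a neutral five-membered ring with no formal charges, in which C3 bears its methyl group and is bonded to both ring nitrogens.

The geometries come from B3LYP-D3(BJ)/def2-SVP; the barriers, electronic energies in the gas phase, count from the reactant at its lowest located minimum. From M06-2X/def2-TZVP to ωB97M-V/def2-TZVP this step's barrier goes from 2.3 kcal/mol to 0.8 kcal/mol: by -1.5 kcal/mol. Over 42 steps of the class, computed alike, that change has a median of -1.4 kcal/mol; its middle eight tenths run from -1.8 kcal/mol to +0.9 kcal/mol: this step lies inside that span. A next step of this class computed alike: its barrier at M06-2X/def2-TZVP plus the class's median, give or take 2.3 kcal/mol, is what to expect at ωB97M-V/def2-TZVP: it held in eight of ten or more of these steps. For this step the sum is 0.9 kcal/mol and the barrier at ωB97M-V/def2-TZVP 0.8 kcal/mol: 0.1 kcal/mol apart, within the allowance; without the median added the miss is 1.5 kcal/mol; this step is itself among the 42 steps counted.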